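Methoxy member: `[BH3-:7][NH3+:4].COc1ccc(/[N:9]=[CH:6]/C)cc1>>[BH2:7][NH2:4].COc1ccc([NH:9][CH2:6]C)cc1`

Trifluoromethoxy member: `[BH3-:7][NH3+:4].C/[CH:6]=[N:9]/c1ccc(OC(F)(F)F)cc1>>[BH2:7][NH2:4].C[CH2:6][NH:9]c1ccc(OC(F)(F)F)cc1`

The pair shown is made of two reactions of a single class: from left to right as drawn, a transfer of two hydrogens from an amine borane to an imine each time.

The single change between the two structures: the methoxy member carries a methyl group on the ring oxygen, and the trifluoromethoxy member has a trifluoromethyl group on that oxygen, three fluorines in place of the three methyl hydrogens. For both members, the left-hand side holds the amine borane, with B7 bonded to N4, a formal minus on B7 and a formal plus on N4. Beside it stands the imine, where C6 carries a methyl group and one hydrogen and is double-bonded to N9, and N9 is bonded to the benzene ring. H7 sits on B7 and H4 sits on N4. The right-hand side again has two molecules. One is the neutral boron-nitrogen species, B7 bonded to N4 with two hydrogens on each and the formal charges gone. The other is a secondary amine, with the former H4 on N9 and the former H7 on C6, so C6 is now the methylene of an ethyl group on N9. New on the right-hand side are H4-N9 and H7-C6. H4-N4 and B7-H7 are gone, and C6-N9 drops to a single bond. The changed group is further off than any atom next to these bonds: on each side, its oxygen is bonded to the ring carbon para to the carbon bearing N9, so the benzene ring lies between the group and N9.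

Two reaction energies within 1.0 kcal/mol of each other are too close to call; otherwise the more negative one is named as the lower; the structures of reactants and products were optimised once, in the gas phase, and both media use them; the reaction energies compared are electronic ones, from the single level B3LYP-D3(BJ)/def2-SVP; one definition serves both members: right-hand side less left-hand side, taken between the separate, relaxed molecules of the two sides.

The methoxy member's reaction energy in the gas phase amounts to -28.7 kcal/mol, the trifluoromethoxy member's to -30.9 kcal/mol, so that the trifluoromethoxy member lies 2.2 kcal/mol lower.

In a conductor-like polarizable continuum model of toluene the reaction energy of the methoxy member is -22.8 kcal/mol and that of the trifluoromethoxy member -25.2 kcal/mol; the trifluoromethoxy member's reaction energy is the lower of the two, by 2.4 kcal/mol.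

The difference, the trifluoromethoxy member's reaction energy less the methoxy member's, is itself a reaction energy: that of a formal exchange, the trifluoromethoxy member's reaction run forwards and the methoxy member's run backwards.

From the gas phase to the conductor-like model of toluene, +5.9 kcal/mol is the shift of the methoxy member's reaction energy and +5.7 kcal/mol that of the trifluoromethoxy member's; that takes the difference from -2.2 kcal/mol to -2.4 kcal/mol: a change of 0.2 kcal/mol.

In this class, where 151 pairs of 125 reactions are counted, a pair's difference changes by a median of 0.3 kcal/mol, against 6.0 kcal/mol for a reaction energy alone, both as sizes; in eight pairs out of ten the change is 0.6 kcal/mol or less; of 95 pairs with a lower member in the gas phase, that member is still the lower in the conductor-like model of toluene in 93, the other one in none, and the call is too close in 2; this pair is part of that count.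

For a pair of the class that was not counted, no correction is applied: the difference in the gas phase is taken over in the conductor-like model of toluene, and eight times out of ten that misses by 0.6 kcal/mol or less; of the 95 ranked pairs the ranking survives in 93; one reaction energy alone shifts by 6.0 kcal/mol in the median, at least double the 0.3 kcal/mol of a difference; the 0.6 kcal/mol reflects how the differences scatter, not how accurate the continuum model is.

Held against that rule, this pair's difference changes by 0.2 kcal/mol, within the rule's 0.6 kcal/mol; the ranking is the same both times: the trifluoromethoxy member lies lower in the gas phase and in the conductor-like model of toluene.

How often such an estimate holds was counted on some computed cases of the class; for further cases it may hold less often.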